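`CC(C)([C:3](C)=[O:5])[CH:1](N)[OH:9]`

A quaternary carbon bearing two methyl groups stands between the two reacting carbons of the reactant: C1 carries an amino group, a hydroxyl group and a hydrogen, and C3 is the carbonyl carbon of a ketone that also bears a methyl group. The step as drawn is `CC(C)([C:3](C)=[O:5])[CH:1](N)[OH:9]>>CC(C)([CH:3](C)[OH:5])[C:1](N)=[O:9]`. Sorted by what happens to the bonds, this step stands with steps that start from one molecule, from two public data sets, recomputed at one level, in which likewise a carbon-hydrogen bond forms, a hydrogen-oxygen bond forms, a carbon-hydrogen bond breaks, a hydrogen-oxygen bond breaks, a carbon-oxygen single bond becomes a double bond and a carbon-oxygen double bond becomes a single bond. Membership goes by the changing bonds and by which of them share an atom, not by what else the molecule bears; the largest member has 10 non-hydrogen atoms. The two hydrogens that change their partners in `C[C:3](=[O:5])C(C)(C)[CH:1](N)[OH:9]` are H1, bonded to C1, and H9, bonded to the hydroxyl oxygen O9. O5 is the carbonyl oxygen on C3. C1-H1 breaks and C3-H1 forms, which carries H1 from C1 to the carbonyl carbon. O9-H9 breaks and O5-H9 forms, which carries H9 from O9 to the carbonyl oxygen. C1-O9 rises to a double bond, and C3-O5 drops to a single bond. At the saddle point the reacting atoms form a ring of six atoms, C1, H1, C3, O5, H9 and O9 in that order. New in the product `C[CH:3]([OH:5])C(C)(C)[C:1](N)=[O:9]` are an amide group at C1, where the amino group stands beside the doubly bonded O9, and a secondary alcohol at C3, which now bears the former H1, the methyl group and the hydroxyl group of O5 and the former H9. The two barriers told here count from the minimum at the reactant end of the path; in this class one molecule passes through the saddle point; all at B3LYP-D3(BJ)/def2-SVP in the gas phase, the geometries and harmonic frequencies too. No vibration is ever at rest; what all of them keep at absolute zero is the zero-point energy, and its change enters the barrier. In electronic energy the barrier is 45.1 kcal/mol, with zero-point energy 41.3 kcal/mol: this step's correction comes to -3.8 kcal/mol. Over 76 counted steps of the class: a median correction of -4.2 kcal/mol, -5.1 kcal/mol to -3.3 kcal/mol for four in five; this step's correction lies inside that range. Taking 4.2 kcal/mol off the electronic barrier of each of these steps gave the one with zero-point energy to within 0.9 kcal/mol in at least four cases in five: the margin to keep. Here: 40.9 kcal/mol with the median correction, 41.3 kcal/mol by the calculation: 0.4 kcal/mol apart, inside the margin.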